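Question: how does the methoxy group of `C=[C:1]([O:5]C)[C:8](O)=[C:7]=[O:2]` travel from C1 to C7 to give `C=C=C(O)C(=O)OC`, where on the path does the transition state lie, and how high is the barrier?

Start with the groups around the reacting atoms, as in `C=[C:1]([O:5]C)[C:8](O)=[C:7]=[O:2]>>C=[C:1]=[C:8](O)[C:7](=[O:2])[O:5]C`. C1 carries a terminal methylene group and the methoxy oxygen O5. Its neighbour C8 carries a hydroxy group and is doubly bonded to C7, which in turn is doubly bonded to O2; these three atoms make up a ketene. In the product, O5 with its methyl group sits on C7, which is now an ester carbon, and C1 is the middle carbon of an allene. The O5-C7 bond forms. The C1-O5 bond breaks. C8-C7 drops to a single bond, and C8-C1 rises to a double bond. The reacting atoms C1, C8, C7 and O5 form a ring of four atoms at the transition state.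

What would one expect from the structures alone? The forecaster reasoned that C7 is strongly electrophilic and that O5 is a lone-pair donor kept close to it. It therefore expected the oxygen to begin binding to C7 and only then to let go of C1. The forecaster thought that no discrete intermediate could sit between the two events, so the passage should run in one stage. The forecaster argued that a four-membered cyclic shift should be costly and that a strongly favourable reaction energy should bring the cost down somewhat. The transition state was expected to be central.

Now follow the path from the reactant end. Two conventions apply throughout: barriers are counted from the minimum at the reactant end of the path; unless something else is named they are given in electronic energy, in the gas phase, at B3LYP-D3(BJ)/def2-SVP, and bond orders are Wiberg bond orders in the IAO basis. The thing to watch is the position of O5 between its two carbon partners. In the calculation, at 25% of the stretch of the path in which the bonds change the electronic energy at B3LYP-D3(BJ)/def2-SVP in the gas phase is 14.2 kcal/mol above the minimum at the reactant end of the path, with O5-C7 at 2.06 Å (bond order 0.16), C1-O5 at 1.41 Å (0.94).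

Next, where is the top of the path? The calculation finds that the transition state comes at 57% of the stretch of the path in which the bonds change. On this location, the blind forecast that the transition state would be central holds: judged by how far the bond changes have come, the transition state is central. At the top the molecule has a barrier in electronic energy above the minimum at the reactant end of the path at B3LYP-D3(BJ)/def2-SVP in the gas phase that comes to 36.7 kcal/mol. Beside it stands a barrier in electronic energy above the minimum at the reactant end of the path at ωB97M-V/def2-TZVP//B3LYP-D3(BJ)/def2-SVP in the gas phase that comes to 37.8 kcal/mol. As to the height, the blind forecast of 30.0 kcal/mol for the barrier in electronic energy above the minimum at the reactant end of the path at B3LYP-D3(BJ)/def2-SVP in the gas phase came out 6.7 kcal/mol too low.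

Do the two bonds to O5 change one after the other? The computed progress shows that O5-C7 is half changed at 51% of the stretch of the path in which the bonds change, while C1-O5 is half changed at 56% of that stretch. Concerning the sequence, the blind forecast that O5-C7 would change before C1-O5 along the path stays open: the calculation does not settle it. The forecast that the path would run in one stage holds: the path has a single stage.

Finally, look at the product end, where O5 belongs to the ester group: at 99% of the stretch of the path in which the bonds change the electronic energy at B3LYP-D3(BJ)/def2-SVP in the gas phase is 1.2 kcal/mol above the minimum at the reactant end of the path, with O5-C7 at 1.36 Å (bond order 1.00), C1-O5 at 2.47 Å (0.02).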